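Which of the two new bonds changes first on the way to the ring? Before any number, I fix what the drawing says. I write the step down: `CC[CH:3]=[N+:6]=[N-:2].c1coc([C:1]#[N:5])n1>>CC[C@@H:3]1[N:6]=[N:2][N:5]=[C:1]1c1ncco1`. As drawn, from left to right, this step is a 1,3-dipolar cycloaddition of a diazo compound to a cyano group. Partner A is `CC[CH:3]=[N+:6]=[N-:2]`, which bears N2, C3 and N6, and partner B is `[N:5]#[C:1]c1ncco1`, which bears C1 and N5.

Now I read the atoms one by one. C3 carries an ethyl group and one hydrogen. It is double-bonded to N6, which is double-bonded to the end atom N2. C1 is the carbon of the cyano group, and N5 is its nitrogen. The cyano group sits on the ring carbon between the oxygen and the nitrogen of a five-membered ring. The two ends of partner A join the two atoms of the cyano group, so C3 meets C1 and N2 meets N5. Two bonds form: C3-C1 and N2-N5. C3-N6 drops to a single bond. The triple bond C1-N5 ends up double in the product. The new ring holds C3, N6, N2, N5 and C1. All atoms of both partners stay on board.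

Three things are still open. Do both bonds close in one passage? Which partner gives electrons? What does the climb cost?

I start with the bonds. Charges are IAO charges and bond orders are Wiberg bond orders in the IAO basis, at B3LYP-D3(BJ)/def2-SVP. The saddle point, with a single imaginary frequency of 353i cm-1, has lengths of 2.03 Å for C3-C1 and 2.40 Å for N2-N5 at the transition state. For scale, I take C3-C1 measuring 1.50 Å at the product end of the path, beside N2-N5 measuring 1.45 Å. How far has each bond come? C3-C1 stands at 41% of its change in bond order at the transition state, and N2-N5 stands at 22% of its change in bond order. That brings me back to my opening question. Along the path C3-C1 changes before N2-N5. I commit to that sequence and ask about the passage itself. The path has a single stage. Where does the saddle point sit between the two ends? On average the two forming bonds stand at 32% of their change in bond order at the transition state, and this is an early transition state.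

Next I follow the charge. Partner A has given up 0.26 e of charge at the transition state, and partner B has taken up 0.26 e of charge at the transition state.

Now the energies. The setting, unless another is named: electronic energy, ωB97M-V/def2-TZVP//B3LYP-D3(BJ)/def2-SVP, the gas phase, with a barrier measured from the separated molecules. Which pair of frontier orbitals do I look at? The gap from the HOMO of partner A to the LUMO of partner B at B3LYP-D3(BJ)/def2-SVP, 3.7 eV, is smaller than the gap from the HOMO of partner B to the LUMO of partner A at B3LYP-D3(BJ)/def2-SVP, 6.5 eV. What does it cost to bend each partner into shape, and what comes back once they interact? The 16.3 kcal/mol of electronic energy to distort partner A, the 13.2 kcal/mol of electronic energy to distort partner B and the electronic interaction energy of -22.1 kcal/mol between them add up to the barrier of 7.4 kcal/mol in electronic energy above the separated molecules at B3LYP-D3(BJ)/def2-SVP in the gas phase. How high is the climb in the setting I named? The calculation gives a barrier of 10.3 kcal/mol at ωB97M-V/def2-TZVP//B3LYP-D3(BJ)/def2-SVP in the gas phase, in electronic energy, above the separated molecules. Where does the step end? It closes the ring with a -25.2 kcal/mol reaction energy at ωB97M-V/def2-TZVP//B3LYP-D3(BJ)/def2-SVP in the gas phase, in electronic energy, between the separate, relaxed molecules of the two sides.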